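What happens, bond by bond, in the step `[CH:1]#[N+:3][S-:6].O=C/[CH:7]=[CH:8]/c1ccco1>>O=C[C@H:7]1[S:6][N:3]=[CH:1][C@@H:8]1c1ccco1`, and how high is its barrier?

Two bonds have to be made, C1-C8 and S6-C7, and none has to break outright: C1-N3 drops to a double bond and C8-C7 drops to a single bond in the same step. One reactant, `[CH:1]#[N+:3][S-:6]`, is a chain of three heavy atoms: C1 carries one hydrogen and a triple bond to N3, N3 bears a formal plus charge, and S6, at the end of the chain, bears a formal minus charge. The other reactant, `O=C/[CH:7]=[CH:8]/c1ccco1`, has a carbon-carbon double bond, C8-C7, drawn trans, with an aldehyde group on C7 and a furan ring on C8. The ends of the chain are C1 and S6, and the ends of the double bond are C7 and C8, so each end of the chain finds one carbon to bond to. The drawn product fixes which end goes where: S6 bonds to C7, the carbon with the aldehyde group, and C1 bonds to C8, the carbon with the furan ring.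

The product, `O=C[C@H:7]1[S:6][N:3]=[CH:1][C@@H:8]1c1ccco1`, is a five-membered ring of sulfur, nitrogen and three carbons. Walking round it from sulfur gives S6, N3, C1, C8, C7, and back to S6. N3 keeps its bond to the sulfur, and the formal charges on N3 and S6 are gone as drawn. C1 still carries its hydrogen and now has a double bond to N3. C7 and C8 each become a stereocentre, and neither the aldehyde group nor the furan ring has a bond that changes. In the transition state of this step, the aldehyde's carbonyl group is s-cis to the reacting C8-C7 double bond.

What does this single step cost?

Energies are electronic, at B3LYP-D3(BJ)/def2-SVP; the barrier is counted from the complex of the two partners; each number in a solvent rests on single points at the gas-phase geometries and is set against the gas phase; 0.5 kcal/mol or less counts as about the same. For this step the calculation finds a barrier of 9.3 kcal/mol in the gas phase. The conductor-like model raises the barrier by 0.9 kcal/mol in acetonitrile and raises it by 0.5 kcal/mol in toluene: the second counts as about the same as in the gas phase. SMD raises the barrier by 1.1 kcal/mol in acetonitrile and raises it by 0.8 kcal/mol in toluene. The conductor-like model and SMD lie within 0.5 kcal/mol of each other in the barrier, for each solvent. The charges are IAO charges. The labelled atoms are, as drawn, C1, the carbon of the chain, N3, its nitrogen, S6, its sulfur, C7, the double-bond carbon bearing the aldehyde group, and C8, the double-bond carbon bearing the furan ring; C1-C8 and S6-C7 form, C1-N3 drops to a double bond and C8-C7 drops to a single bond. Signs aside, the labelled atoms bear about as much charge at the transition state as at the reactant end of the path. In every 100 steps computed alike whose labelled atoms bear about as much charge, signs aside, at the transition state, acetonitrile in the conductor-like model lowers the barrier in 46, raises it in 18 and leaves it about the same in 36: this step belongs to the 18 with the higher barrier; in SMD acetonitrile raises this step's barrier.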